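`c1ccc(/[CH:9]=[CH:3]/[O:4][CH2:6][C:2]#[CH:1])nc1>>c1ccc([C@@H:9]([CH:1]=[C:2]=[CH2:6])[CH:3]=[O:4])nc1`

`c1ccc(O/[CH:9]=[CH:3]/[O:4][CH2:6][C:2]#[CH:1])cc1>>c1ccc(O[C@@H:9]([CH:1]=[C:2]=[CH2:6])[CH:3]=[O:4])cc1`

As drawn, from left to right, either reaction is a propargyl Claisen-type [3,3]-sigmatropic rearrangement to an allene.

The single change between the two structures is the group on C9: a pyridine ring in the 2-pyridyl member, bonded to C9 through the ring carbon next to the ring nitrogen, and a phenyl ring in the phenoxy member, bonded to C9 through an oxygen atom. That group sits directly on an atom that gains a bond: C9 is one end of the bond that forms. The rest of the two reactants is the same. In each, C9 is double-bonded to C3, C3 carries the ether oxygen O4, O4 is bonded to the methylene carbon C6, and C6 carries the alkyne C2-C1, whose end C1 bears a hydrogen. In both reactions C9-C1 forms and O4-C6 breaks, and the reacting atoms C9, C3, O4, C6, C2 and C1 form a ring of six atoms at the transition state. C9-C3 drops to a single bond, C3-O4 rises to a double bond, C6-C2 rises to a double bond, and C2-C1 drops from a triple to a double bond. Each product is an aldehyde and an allene: C3 and O4 make up the aldehyde group, C1, C2 and C6 the allene with a methylene end at C6, and C9, bearing one hydrogen, links both of them to the varied group.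

Both levels use one set of geometries, optimised at B3LYP-D3(BJ)/def2-SVP; the kind of energy and the medium stay the same throughout: electronic energy, in the gas phase; the two barriers have the same kind of zero: the reactant at its lowest located minimum; which barrier is the lower is said only for gaps over 1.0 kcal/mol.

At B3LYP/def2-SVP one finds a barrier of 31.7 kcal/mol for the 2-pyridyl member and of 27.2 kcal/mol for the phenoxy member; between the two lies a gap of 4.5 kcal/mol, the phenoxy member being the lower.

The barriers at B3LYP-D3(BJ)/def2-SVP are 28.5 kcal/mol for the 2-pyridyl member and 24.0 kcal/mol for the phenoxy member: the two lie 4.5 kcal/mol apart, and the phenoxy member has the lower barrier.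

Between B3LYP/def2-SVP and B3LYP-D3(BJ)/def2-SVP the two barriers move by -3.2 kcal/mol (the 2-pyridyl member) and -3.2 kcal/mol (the phenoxy member); the gap, the phenoxy member's barrier less the 2-pyridyl member's, stays at -4.5 kcal/mol: unchanged to the tenth.

Across 79 counted pairs of 54 reactions in this class, a single barrier moves by a median of 2.8 kcal/mol, the gap of a pair by a median of 0.6 kcal/mol, signs left aside; eight of ten gaps stay within 0.9 kcal/mol; where the gap is called at B3LYP/def2-SVP, in 65 pairs, the order holds at B3LYP-D3(BJ)/def2-SVP in 59, turns in none and is too close to call in 6; this pair is among those counted.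

When a further pair of the class is taken up, the gap at B3LYP/def2-SVP carries over to B3LYP-D3(BJ)/def2-SVP as it is, within 0.9 kcal/mol in eight cases of ten; the barriers themselves move at least twice as far: 2.8 kcal/mol in the median against 0.6 kcal/mol; the 0.9 kcal/mol comes from the spread of the gaps' moves and says nothing of the error of either level.

This pair's own move of the gap, 0.0 kcal/mol, lies within the 0.9 kcal/mol that covers eight cases of ten; the pair's order holds: the phenoxy member has the lower barrier at B3LYP/def2-SVP and at B3LYP-D3(BJ)/def2-SVP.

How often such an estimate holds was counted on some computed cases of the class; for further cases it may hold less often.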